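Bonds to make, read off `[CH2:2]=[N+:3]=[N-:4].Clc1cccc(C[C:6]#[CH:5])c1>>Clc1cccc(C[C:6]2=[CH:5][N:4]=[N:3][CH2:2]2)c1`: C2-C6 forms between the methylene carbon of the one molecule and the inner alkyne carbon of the other, and N4-C5 forms between the terminal nitrogen and the alkyne carbon that bears hydrogen. No bond breaks outright. C2-N3 drops to a single bond, and C6-C5 drops to a double bond. The left-hand molecule is diazomethane: C2 carries two hydrogens and is double-bonded to N3, N3 has the formal plus charge, and N4 at the end has the formal minus charge. The right-hand molecule has a carbon-carbon triple bond at the end of its chain: C5 carries one hydrogen and C6 carries a methylene group. That methylene links to a benzene ring, with a chlorine on the ring meta to it. The product has no formal charges and holds a new five-membered ring through C2, N3, N4, C5 and C6. In it, C2 is a ring methylene between N3 and C6, C5 a ring carbon bearing hydrogen between N4 and C6, and C6 a ring carbon bearing the side chain.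

This reaction's class has a card (the numbers of one class's reactions, counted together), which rests on 44 reactions of our own computing; each is, as drawn, a 1,3-dipolar cycloaddition of a diazo compound to an alkyne; all of them pair a diazo compound with a terminal alkyne; for each the path counted is the one that bonds the substituted carbon of the alkyne to the carbon end of the dipole. The setting: electronic energy, ωB97M-V/def2-TZVP//B3LYP-D3(BJ)/def2-SVP, the gas phase; a barrier is measured from the separated molecules. 15.3 kcal/mol is the card's median barrier, and 12.3 kcal/mol to 18.8 kcal/mol holds eight of ten of its barriers. Estimating each member by the median of all the others gives a mean absolute error of 2.6 kcal/mol, and 55% of the members come out within two kcal/mol. Without this reaction in the count the card's median, its estimate, is 15.0 kcal/mol. Computed for this reaction itself, the barrier is 16.6 kcal/mol. Held against the range that eight in ten of the card's barriers fill, this barrier lies inside it. By 1.6 kcal/mol the estimate is too low: a miss smaller than the card's mean error, 2.6 kcal/mol. At the saddle point, C2-C6 measures 2.24 Å to 2.34 Å in eight of ten of the card's reactions, 2.27 Å by the card's estimate and 2.24 Å in the calculation; N4-C5 measures 2.12 Å to 2.33 Å in eight of ten of the card's reactions, 2.30 Å by the card's estimate and 2.33 Å in the calculation.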